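Notes to self on one ring opening, two members. Both reactants are four-membered carbon rings with one double bond: `CO[C:5]1=[CH:9][CH2:3][CH2:7]1` and `CC(C)(C)[C:5]1=[CH:9][CH2:3][CH2:7]1`. The double bond joins C5 and C9, and the varied group sits on C5: methoxy in one member, tert-butyl in the other. C3 and C7 are the two methylene carbons. C3-C7 joins them and breaks, and the group sits on neither of its atoms. C5 is bonded to C7, so the group stands right next to one end of the breaking bond. Its own carbon still takes part: C5-C7 rises to a double bond, C9-C5 drops to a single bond, and C3-C9 rises to a double bond. Labelled, the methoxy case is `CO[C:5]1=[CH:9][CH2:3][CH2:7]1>>CO[C:5]([CH:9]=[CH2:3])=[CH2:7]`.

From the structures alone, the forecaster reasoned that the oxygen lone pair would stabilise the methoxy reactant through its double bond. It reasoned that the oxygen could not yet conjugate with the new C5-C7 double bond at the transition state. The forecaster thought that a donor would make the ring pi bond a poorer acceptor for electrons from the breaking bond. Both effects should push the methoxy barrier up. The forecaster judged the tert-butyl group electronically nearly neutral and expected it to leave the reactant unstabilised. It expected the tert-butyl transition state to be marginally eased as C7 swings outward. The forecaster concluded that the tert-butyl ring would open with the lower barrier, and it guessed a figure for the gap.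

Barriers are counted from the reactant at its lowest located minimum; unless something else is named they are given in electronic energy, in the gas phase, at ωB97M-V/def2-TZVP//B3LYP-D3(BJ)/def2-SVP. The blind forecast that the tert-butyl member would have the lower barrier holds: the barrier in electronic energy above the reactant at its lowest located minimum at ωB97M-V/def2-TZVP//B3LYP-D3(BJ)/def2-SVP in the gas phase for the methoxy member, 40.7 kcal/mol, is higher than that for the tert-butyl member, 38.8 kcal/mol. On the size of the gap, the blind forecast of 2.0 kcal/mol for the gap by which the tert-butyl member would lie below the other, both barriers taken in electronic energy above the reactant at its lowest located minimum at ωB97M-V/def2-TZVP//B3LYP-D3(BJ)/def2-SVP in the gas phase, came out 0.1 kcal/mol too large, which counts as a hit. In the calculation, the barrier in electronic energy above the reactant at its lowest located minimum at ωB97M-V/def2-TZVP//B3LYP-D3(BJ)/def2-SVP in the gas phase of the methoxy member lies 1.9 kcal/mol above that of the tert-butyl member.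

Now the two transition states. The bond to ask about is C3-C7, the one that breaks. By bond order is meant the Wiberg bond order in the IAO basis, at B3LYP-D3(BJ)/def2-SVP. The two members are about the same in the C3-C7 distance and the share of its change in bond order that C3-C7 has made, all at the transition state. As for where the saddle point stands on the path, the transition state is central in both members.

Then the far end of the step. The two dienes are `C=CC(=C)OC` and `C=CC(=C)C(C)(C)C`, and for them the reaction energy in electronic energy between the separate, relaxed molecules of the two sides at ωB97M-V/def2-TZVP//B3LYP-D3(BJ)/def2-SVP in the gas phase for the tert-butyl member, -3.3 kcal/mol, is higher than that for the methoxy member, -6.7 kcal/mol. Last pair of barriers to note down: the barrier in electronic energy above the reactant at its lowest located minimum at B3LYP-D3(BJ)/def2-SVP in the gas phase for the tert-butyl member, 36.9 kcal/mol, is lower than that for the methoxy member, 38.4 kcal/mol.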